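`O=C1C[NH:8][CH2:3][C@@H]1O`

Three atoms make up the ring in which the bonds change at the saddle point: C3, H3 and N8. What has to be known about them can be read from the drawn reaction, `O=C1C[NH:8][CH2:3][C@@H]1O>>O=C1C[NH2+:8][CH-:3][C@@H]1O`. In the reactant `O=C1C[NH:8][CH2:3][C@@H]1O` the amine nitrogen N8 is bonded to the ring carbon C3, and C3 carries H3. C3 is also bonded to the carbon that bears the hydroxyl group, which in turn is bonded to the carbonyl carbon. In the step, the bond C3-H3 breaks and the bond N8-H3 forms, so the hydrogen passes from a carbon to the nitrogen next to it. The product `O=C1C[NH2+:8][CH-:3][C@@H]1O` is drawn with a positive formal charge on N8 and a negative formal charge on C3, on neighbouring atoms of the five-membered ring.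

A sceptic asks what an energy means before reading one. From where is the barrier counted, in which kind of energy, and on which geometries? In this account barriers are counted from the minimum at the reactant end of the path; unless something else is named they are given in electronic energy, in the gas phase, at B3LYP-D3(BJ)/def2-SVP.

How high does the hydrogen have to climb between C3 and N8? At the level of the geometries the calculation gives a barrier of 76.6 kcal/mol in electronic energy above the minimum at the reactant end of the path at B3LYP-D3(BJ)/def2-SVP in the gas phase. Where does the path end? For the charge-separated product the calculation gives a reaction energy of 55.1 kcal/mol in electronic energy between the minima at the two ends of the path at B3LYP-D3(BJ)/def2-SVP in the gas phase.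

These are numbers of one functional and one basis set. How much of them belongs to that choice? The same structures can be evaluated again with another functional, and the next one taken here yields a barrier of 77.3 kcal/mol in electronic energy above the minimum at the reactant end of the path at M06-2X/def2-TZVP//B3LYP-D3(BJ)/def2-SVP in the gas phase. The calculation finds that going from B3LYP-D3(BJ)/def2-SVP to M06-2X/def2-TZVP//B3LYP-D3(BJ)/def2-SVP, in electronic energy in the gas phase, moves the barrier, counted from the minimum at the reactant end of the path, by 0.7 kcal/mol, which counts as about the same. For the end of the path it gives a reaction energy of 54.3 kcal/mol in electronic energy between the minima at the two ends of the path at M06-2X/def2-TZVP//B3LYP-D3(BJ)/def2-SVP in the gas phase.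

What does the remaining functional say of the same hydrogen shift? It gives a barrier of 76.7 kcal/mol in electronic energy above the minimum at the reactant end of the path at ωB97M-V/def2-TZVP//B3LYP-D3(BJ)/def2-SVP in the gas phase, and for the product a reaction energy of 54.1 kcal/mol in electronic energy between the minima at the two ends of the path at ωB97M-V/def2-TZVP//B3LYP-D3(BJ)/def2-SVP in the gas phase. As for the distance from the starting number, the calculation finds that going from B3LYP-D3(BJ)/def2-SVP to ωB97M-V/def2-TZVP//B3LYP-D3(BJ)/def2-SVP, in electronic energy in the gas phase, moves the barrier, counted from the minimum at the reactant end of the path, by 0.1 kcal/mol, which counts as about the same.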